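Start with the drawing of the reactant, `C[C-:9]=[N+:6]=[C:8](C)[CH:5](N)[CH2:4]C`. C9 carries the formal negative charge and a methyl group, and it is double-bonded to N6, which carries the formal positive charge. N6 is double-bonded in turn to C8, which also bears a methyl group. Next to C8 comes C5, a carbon with one hydrogen, an amino group and the ethyl group whose methylene carbon is C4.

Now the product, `C/[C:9](=[N:6]/[C:8](C)=[CH:5]/N)[CH2:4]C`. The ethyl group has left C5 and sits on C9. So C4-C5 breaks and C4-C9 forms. C8-N6 drops to a single bond, and C8-C5 rises to a double bond, with the amino group on its outer end. C9 stays doubly bonded to N6, and both formal charges are gone. In plain words, an ethyl group travels from one end of the chain C5, C8, N6, C9 to the other end, in the same step.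

Moving a whole alkyl group across a chain like this raises practical questions. How high is the barrier? And how far does the number depend on the level that is asked for it? The saddle point and the two minima beside it were optimised at B3LYP-D3(BJ)/def2-SVP; every other level is an energy evaluation on those same structures. One convention before any energy: unless something else is named, an energy here is an electronic energy at B3LYP-D3(BJ)/def2-SVP in the gas phase, and a barrier is counted from the minimum at the reactant end of the path.

The shifts come before the barriers, starting with the level closest in name to the geometry's own. Here, in electronic energy in the gas phase, the change from B3LYP-D3(BJ)/def2-SVP to B3LYP/def2-SVP//B3LYP-D3(BJ)/def2-SVP raises the barrier, counted from the minimum at the reactant end of the path, by 1.6 kcal/mol. For the remaining level, in electronic energy in the gas phase, the change from B3LYP-D3(BJ)/def2-SVP to ωB97M-V/def2-TZVP//B3LYP-D3(BJ)/def2-SVP raises the barrier, counted from the minimum at the reactant end of the path, by 2.6 kcal/mol.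

Now the barriers themselves: keeping the structures of the saddle point and of the minima on both sides as B3LYP-D3(BJ)/def2-SVP gave them, the barrier in electronic energy above the minimum at the reactant end of the path in the gas phase is 49.1 kcal/mol at B3LYP-D3(BJ)/def2-SVP, 50.8 kcal/mol at B3LYP/def2-SVP and 51.8 kcal/mol at ωB97M-V/def2-TZVP.

What does the rearrangement give back once the ethyl group has arrived on C9? At the geometry's own level the step has a reaction energy of -27.7 kcal/mol in electronic energy between the minima at the two ends of the path at B3LYP-D3(BJ)/def2-SVP in the gas phase. The next level returns a reaction energy of -27.5 kcal/mol in electronic energy between the minima at the two ends of the path at B3LYP/def2-SVP//B3LYP-D3(BJ)/def2-SVP in the gas phase. The third level comes out with a reaction energy of -30.8 kcal/mol in electronic energy between the minima at the two ends of the path at ωB97M-V/def2-TZVP//B3LYP-D3(BJ)/def2-SVP in the gas phase.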